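In `C[C:8]1=[C:3](c2ccccc2F)[O:6][C:7](=[O:9])[C:1]1=[O:10]>>C[C:8]([C:3](c1ccccc1F)=[O:6])=[C:1]=[O:10].[C-:7]#[O+:9]` the bonds to be broken are O6-C7 and C7-C1, and no two atoms are newly joined. The step drawn here, read from left to right, is a loss of carbon monoxide from a furan-2,3-dione to an alpha-oxoketene.

What does the reactant hold? It is a five-membered ring of O6, C7, C1, C8 and C3. C7 carries O9 as a carbonyl oxygen and C1 carries O10 in the same way, so the two carbonyl carbons stand side by side, joined by C7-C1. O6 links C7 to C3, and C8 and C3 are joined by a double bond. C8 bears a methyl group. C3 bears a phenyl ring with a fluorine on the ring carbon next to the point of attachment. The methyl group and the fluorine stand on no bond that changes.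

How many molecules come out, and which atoms go where? Two molecules come out, and the small one consists of C7 and O9. With O6-C7 and C7-C1 broken, the ring is open and C7 bears O9 alone, drawn with a triple bond, a formal negative charge on C7 and a formal positive charge on O9.

What do the remaining ring atoms become? O6-C3 rises to a double bond: C3 is now a ketone carbon bearing the fluorophenyl ring. C8-C3 drops to a single bond and C1-C8 rises to a double bond. C8 keeps its methyl group, and C1, bound to C8 and O10 alone, is the central carbon of a ketene. C1-O10 is drawn double on both sides.

Electronic energies in the gas phase, barriers from the reactant at its lowest located minimum; both levels on geometries from B3LYP-D3(BJ)/def2-SVP. At M06-2X/def2-TZVP this step's barrier is 33.7 kcal/mol, at ωB97M-V/def2-TZVP 32.4 kcal/mol: a move by -1.3 kcal/mol. Of its class 219 steps are computed alike: for them that move has a median of -1.0 kcal/mol, and eight of ten lie between -1.5 kcal/mol and -0.4 kcal/mol: this step lies inside that span. A next step of this class computed alike: its barrier at M06-2X/def2-TZVP plus the class's median, give or take 0.6 kcal/mol, is what to expect at ωB97M-V/def2-TZVP: it held in eight of ten or more of these steps. This step's own sum, 32.7 kcal/mol, misses its barrier at ωB97M-V/def2-TZVP by 0.3 kcal/mol: within the allowance.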